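`[N-:8]=[N+:1]=[O:5].CC(=O)N(C)[CH:9]=[CH2:2]>>CC(=O)N(C)[C@H:9]1[O:5][N:1]=[N:8][CH2:2]1`

`[N-:8]=[N+:1]=[O:5].CC(C)(C)[CH:9]=[CH2:2]>>CC(C)(C)[C@H:9]1[O:5][N:1]=[N:8][CH2:2]1`

One class holds both reactions shown: taken from left to right as drawn, either one is a 1,3-dipolar cycloaddition of nitrous oxide to an alkene.

The acetyl(methyl)amino member and the tert-butyl member both start from nitrous oxide, a chain of three atoms with N8 at one end, N1 in the middle and O5 at the other end. In each case its partner on the left is a terminal alkene whose double bond joins C9 to the methylene carbon C2. On the right of each arrow stands a single molecule, a ring of five atoms running O5, N1, N8, C2, C9 and back to O5. Two bonds are new on the right and close that ring: O5-C9 forms and N8-C2 forms. C9-C2 drops to a single bond, and O5-N1 drops to a single bond. The plus charge on N1 and the minus charge on N8 are gone on the right. One group is changed between the two: the acetyl(methyl)amino member has a nitrogen bearing a methyl and an acetyl on C9, and the tert-butyl member has a carbon bearing three methyls there. In both, the group sits directly on C9, an atom whose bonds change: on the alkene carbon at the left, and on the ring carbon that holds O5 and C2 at the right.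

The four numbers rest on the structures optimised in the gas phase; what is compared throughout is the electronic reaction energy at B3LYP-D3(BJ)/def2-SVP; for both members the reaction energy is taken between the separate, relaxed molecules of the two sides, right-hand side less left-hand side; reaction energies are ranked with their signs, the more negative being the lower, and not ranked at 1.0 kcal/mol or less apart. For the reaction energy in the gas phase the calculation returns -5.3 kcal/mol for the acetyl(methyl)amino member and -10.6 kcal/mol for the tert-butyl member: the tert-butyl member is lower in reaction energy by 5.3 kcal/mol. Taken in a conductor-like polarizable continuum model of acetonitrile, the reaction energy is -7.9 kcal/mol in the acetyl(methyl)amino member's case and -13.4 kcal/mol in the tert-butyl member's: a difference of 5.5 kcal/mol, and the tert-butyl member lies lower. The tert-butyl member's reaction energy less the acetyl(methyl)amino member's equals the energy of an exchange on paper, in which the tert-butyl member's reaction runs forwards and the acetyl(methyl)amino member's backwards. Putting the conductor-like model of acetonitrile in place of the gas phase shifts the acetyl(methyl)amino member's reaction energy by -2.6 kcal/mol and the tert-butyl member's by -2.8 kcal/mol; the difference reads -5.3 kcal/mol in the gas phase and -5.5 kcal/mol in the conductor-like model of acetonitrile and so changes by 0.2 kcal/mol. In this class, where 242 pairs of 211 reactions are counted, a pair's difference changes by a median of 0.6 kcal/mol, against 1.8 kcal/mol for a reaction energy alone, both as sizes; in eight pairs out of ten the change is 1.3 kcal/mol or less; for the 177 pairs that can be ranked in the gas phase, the ranking in the conductor-like model of acetonitrile is the same in 161, reversed in 1 and too close to call in 15; the pairs counted for the class include this pair. Given a further pair from this class, the difference in the gas phase serves as the estimate in the conductor-like model of acetonitrile, to within 1.3 kcal/mol eight times out of ten; the ranking is kept in 161 of 177 ranked pairs; a difference changes by 0.6 kcal/mol in the median, a reaction energy on its own shifts by 1.8 kcal/mol: at least twice as much; what is measured is the change of medium, not the error of the continuum model. For this pair the rule is off by 0.2 kcal/mol, a miss within the 1.3 kcal/mol that covers eight pairs in ten; in the gas phase as in the conductor-like model of acetonitrile, the lower reaction energy belongs to the tert-butyl member.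

How often such an estimate holds was counted on some computed cases of the class; for further cases it may hold less often.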